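Given `CC(=O)c1ccc(/[CH:3]=[CH:4]/[CH2:6][SiH2:8]C)cc1>>CC(=O)c1ccc([C@H:3]([SiH2:8]C)[CH:4]=[CH2:6])cc1`, which changes first at silicon: the bond it has to lose or the bond it has to make?

As drawn, from left to right, this step is a 1,3-silyl shift of an allylsilane.

What can the drawing alone establish? On the left, Si8 carries a methyl group and two hydrogens and is attached to C6, a methylene end. C6 is joined to C4 by a single bond, and C4 is joined to C3 by a double bond. C3 carries a benzene ring, and the opposite position of that ring bears an acetyl group. On the right, Si8 sits on C3, which is now a stereocentre bearing the ring and one hydrogen. So Si8-C3 forms and Si8-C6 breaks. C4-C3 drops to a single bond, and C6-C4 rises to a double bond.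

The drawing leaves the real matters open. At what distances does silicon stand from the two carbons on the way across? Does charge move between them? What does the passage cost?

Two baselines are needed, and the ends of the path supply them: Si8-C6 measuring 1.91 Å at the reactant end of the path and Si8-C3 measuring 1.93 Å at the product end of the path. Between them stands a saddle point with a single imaginary frequency of 278i cm-1. What does its geometry look like? The optimised structure has 2.37 Å for Si8-C3 and 2.46 Å for Si8-C6 at the transition state.

A distance alone does not tell how far each bond has travelled, so what does the electronic structure say? Bond orders are Wiberg bond orders in the IAO basis and charges are IAO charges, at B3LYP-D3(BJ)/def2-SVP. The saddle point carries a bond order of 0.23 for Si8-C3 at the transition state and a bond order of 0.19 for Si8-C6. Si8-C3 has made 26% of its change in bond order, while Si8-C6 has made 81% of its change in bond order. As for the sequence, along the path Si8-C6 changes before Si8-C3. Does the path pause anywhere on the way? Along the path the bonds change in one stage. And where between reactant and product does the saddle point stand? This is a central transition state, with a synchronicity of 0.49 at the transition state.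

What happens to the charge on the two carbons? The reactant has C6 with a charge of -0.51 e at the reactant end of the path and C3 with a charge of -0.16 e. The saddle point has C6 with a charge of -0.40 e at the transition state and C3 with a charge of -0.26 e.

Now the cost, which needs a convention stated plainly. Barriers are counted from the minimum at the reactant end of the path; unless something else is named they are given in electronic energy, in the gas phase, at M06-2X/def2-TZVP//B3LYP-D3(BJ)/def2-SVP. The calculation gives a 43.6 kcal/mol barrier in electronic energy above the minimum at the reactant end of the path at M06-2X/def2-TZVP//B3LYP-D3(BJ)/def2-SVP in the gas phase. Does a surrounding medium matter? Going from the gas phase to a conductor-like polarizable continuum model of acetonitrile at B3LYP-D3(BJ)/def2-SVP, in electronic energy, lowers the barrier, counted from the reactant at its lowest located minimum, by 1.6 kcal/mol. For the other medium tested, going from the gas phase to a conductor-like polarizable continuum model of toluene at B3LYP-D3(BJ)/def2-SVP, in electronic energy, moves the barrier, counted from the reactant at its lowest located minimum, by 0.8 kcal/mol, which counts as about the same.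

One number remains: where does the step end? The two minima are separated by a reaction energy of 4.7 kcal/mol in electronic energy between the minima at the two ends of the path at M06-2X/def2-TZVP//B3LYP-D3(BJ)/def2-SVP in the gas phase.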